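Both paths start from the same sulfide, `c1cncc([C:6]([S:4][CH2:8][CH:2]=[CH2:9])=[CH2:5])c1`, and both lead to the same thioketone, `[CH2:8]=[CH:2][CH2:9][CH2:5][C:6](=[S:4])c1cccnc1`. I read the substrate by walking along its chain. S4 sits between C6 and C8. C6 carries the pyridine ring and is double-bonded to C5, a terminal methylene. C8 is a methylene joined to C2, and C2 is double-bonded to the terminal carbon C9. From C5 through C6, S4, C8 and C2 to C9, the walk passes six atoms, and the whole change reads `c1cncc([C:6]([S:4][CH2:8][CH:2]=[CH2:9])=[CH2:5])c1>>c1cncc([C:6](=[S:4])[CH2:5][CH2:9][CH:2]=[CH2:8])c1`.

The two ends of that chain meet: C5-C9 forms and S4-C8 breaks. Around the rest of the chain the double bonds move: C6-S4 rises to a double bond, C8-C2 rises to a double bond, C5-C6 drops to a single bond and C2-C9 drops to a single bond. In the product, S4 is double-bonded to C6, which keeps the pyridine ring and C5. C5 is a methylene joined to C9, C9 is a methylene joined to C2, and C2 is double-bonded to the terminal carbon C8. The allyl piece has moved from sulfur to carbon, attached now by its other end. None of the bonds of the pyridine ring stands among those that change.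

The bonds therefore give no fork at all: both paths make and break exactly the same ones. The fork lies in the shape of the transition state. There the reacting atoms form a ring of six atoms, and that ring is a chair on one path and a boat on the other.

That leaves a short list of questions. How far have the changing bonds come at each transition state? How high is each barrier from the common starting point? Do the two paths differ in reaction energy? And what sets the two transition states apart?

For bond progress and charges, charges are IAO charges and bond orders are Wiberg bond orders in the IAO basis, at B3LYP-D3(BJ)/def2-SVP. On the position of the saddle points along the way, the transition state is central in both paths.

Take the chair path. The optimised structure has C5-C9 at 2.10 Å and S4-C8 at 2.28 Å at the chair transition state. How do the breaking bond and the forming bond compare in progress there? At the chair transition state, S4-C8 and C5-C9 are about equally far along. On the boat path the calculation locates a saddle point with C5-C9 at 2.19 Å and S4-C8 at 2.42 Å at the boat transition state.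

Now the heights. Energies are given in electronic energy at ωB97M-V/def2-TZVP//B3LYP-D3(BJ)/def2-SVP in the gas phase, unless something else is named, and a barrier is counted from the reactant at its lowest located minimum. In the calculation, from the chair path to the boat path the barrier in electronic energy above the reactant at its lowest located minimum at ωB97M-V/def2-TZVP//B3LYP-D3(BJ)/def2-SVP in the gas phase goes up by 6.1 kcal/mol, from 25.6 kcal/mol to 31.7 kcal/mol. Between these two routes, the chair path is favoured over the boat path, of the paths computed.

What about the overall change from sulfide to thioketone? The reaction energy in electronic energy between the separate, relaxed molecules of the two sides at ωB97M-V/def2-TZVP//B3LYP-D3(BJ)/def2-SVP in the gas phase on the chair path, -2.6 kcal/mol, and that on the boat path, -1.8 kcal/mol, are about the same.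

Back to the two saddle points, one question at a time. How long is the new bond on each path? C5-C9 at the boat transition state, 2.19 Å, is longer than that bond at the chair transition state, 2.10 Å. And the bond that is breaking? S4-C8 at the chair transition state, 2.28 Å, is shorter than that bond at the boat transition state, 2.42 Å. What charge does the sulfur carry at each saddle point? The charge on S4 at the chair transition state, -0.03 e, is more positive than that at the boat transition state, -0.06 e. What of the carbons at the ends of the two changing bonds? The two paths are about the same in the charge on C5, the charge on C8 and the charge on C9, all at the transition state.

A second pair of barriers comes from the method that produced the geometries: the barrier in electronic energy above the reactant at its lowest located minimum at B3LYP-D3(BJ)/def2-SVP in the gas phase on the boat path, 23.7 kcal/mol, is higher than that on the chair path, 19.0 kcal/mol.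

And the S4-C8 distance at the transition state, does it go along with the barrier?

In this pair the lower barrier in electronic energy above the reactant at its lowest located minimum at ωB97M-V/def2-TZVP//B3LYP-D3(BJ)/def2-SVP in the gas phase goes with the shorter S4-C8 distance at the transition state.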